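The forecaster pictured one concerted rearrangement around a single cyclic array of six atoms. Partner A is `[CH2:8]=O`, which bears H8 and C8, and partner B is `C[NH:3][CH:2]1[O:9][CH:4]1C`, which bears C2, N3, C4 and O9. In partner B, C2, C4 and O9 form a three-membered ring. N3 stands on C2 and carries a methyl group, and a second methyl group stands on C4. In partner A, C8 carries H8 and is doubly bonded to its oxygen. Two bonds form, C4-H8 and C8-N3. Three bonds break: C8-H8, N3-C2 and C4-O9. C2-O9 rises to a double bond. The products are `CCC=O` and `CNC=O`.

H8 was expected to travel as a hydride from C8 to C4. The forecaster reasoned that changing five bonds in one step through a rigid bicyclic structure would be costly to synchronise. It reasoned that partner A would be a poor donor of hydride. The forecaster expected these two points to set the height of the barrier. The forecaster expected C8-H8 to be stretched at the saddle point because H8 would be leaving as a hydride. C8-N3 should be partly made and still long, because the forecaster expected the attack of N3 and the opening of C4-O9 to trail the motion of H8. The forecaster concluded that the bonds would stand evenly made and broken and that the saddle point would be central.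

Now the optimised structures. The saddle point carries a single imaginary frequency of 730i cm-1, and the path runs in one stage. Around C8, the calculation starts from a C8-H8 distance of 1.12 Å at the reactant end of the path and arrives at a C8-H8 distance of 1.25 Å at the transition state. The forecast of 1.35 Å for C8-H8 came out 0.10 Å too long, which counts as a hit. For the new bond at the same carbon, the product end of the path has a C8-N3 distance of 1.35 Å at the product end of the path, and the saddle point has a C8-N3 distance of 1.87 Å at the transition state. The forecast of 1.85 Å for C8-N3 came out 0.02 Å too short, which counts as a hit. The ring bond to O9 spans a C4-O9 distance of 1.44 Å at the reactant end of the path and then a C4-O9 distance of 2.07 Å at the transition state. The bond that joins the nitrogen to its ring carbon spans an N3-C2 distance of 1.42 Å at the reactant end of the path and then an N3-C2 distance of 1.55 Å at the transition state. The hydrogen's new partner shows a C4-H8 distance of 1.56 Å, and the product end of the path has a C4-H8 distance of 1.11 Å at the product end of the path.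

By bond order is meant the Wiberg bond order in the IAO basis, by charge the IAO charge, at B3LYP-D3(BJ)/def2-SVP. The saddle point has a bond order of 0.36 for C4-O9 at the transition state and a bond order of 1.19 for C2-O9. C4-O9 has covered 65% of the way to its product bond order, and C4-H8 has covered 31% of the way to its product bond order. Around the nitrogen, C8-N3 has covered 37% of the way to its product bond order, and N3-C2 has covered 22% of the way to its product bond order. At the carbon that gives up H8, C8-H8 has covered 31% of the way to its product bond order. The forecast that the attack of N3 and the opening of C4-O9 would trail the motion of H8 does not hold: by bond order, C8-N3 is slightly ahead and C4-O9 well ahead. On average the several forming and breaking bonds stand at 37% of their change in bond order, with a synchronicity of 0.81 at the transition state. The blind forecast that the transition state would be central does not hold: the saddle point is early.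

Charge moves between the molecules as well: partner A has taken up 0.10 e of charge at the transition state, and partner B has given up 0.10 e of charge at the transition state. On the ring oxygen, the path begins with a charge of -0.45 e on O9 at the reactant end of the path and arrives at a charge of -0.58 e on O9 at the transition state.

For the energies, barriers are counted from the complex of the two partners; unless something else is named they are given in electronic energy, in the gas phase, at ωB97M-V/def2-TZVP//B3LYP-D3(BJ)/def2-SVP. On the way to the saddle point, the electronic distortion energy of partner B at B3LYP-D3(BJ)/def2-SVP in the gas phase, 48.2 kcal/mol, is larger than that of partner A, 14.9 kcal/mol. Against that stands an electronic interaction energy of -24.3 kcal/mol between the two distorted partners at the transition state at B3LYP-D3(BJ)/def2-SVP in the gas phase. The step as a whole comes to a reaction energy of -42.6 kcal/mol in electronic energy between the minima at the two ends of the path at ωB97M-V/def2-TZVP//B3LYP-D3(BJ)/def2-SVP in the gas phase. For the climb itself, the barrier in electronic energy above the complex of the two partners in the gas phase, always with the saddle point and the minima on both sides as optimised at B3LYP-D3(BJ)/def2-SVP, comes to 46.3 kcal/mol at B3LYP-D3(BJ)/def2-SVP, 60.0 kcal/mol at M06-2X/def2-TZVP and 56.7 kcal/mol at ωB97M-V/def2-TZVP. The blind forecast of 35.0 kcal/mol for the barrier in electronic energy above the complex of the two partners at ωB97M-V/def2-TZVP//B3LYP-D3(BJ)/def2-SVP in the gas phase came out 21.7 kcal/mol too low.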